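Two molecules, the diene `CC[c:6]1o[cH:3][cH:9][cH:2]1` and the alkene `NC(=O)[CH:1]=[CH2:5]`, meet in a cycloaddition that can go four ways. The five-membered ring carries its ethyl group on C6, and C3 is the other ring carbon bonded to the oxygen; C2 and C9 lie between them. In the alkene, C1 bears the amide group and C5 is the methylene end. Every path joins the two molecules at C6 and C3, and two new bonds form. What differs is the pairing. On the ortho paths C6-C1 and C3-C5 form, as in `CC[c:6]1o[cH:3][cH:9][cH:2]1.NC(=O)[CH:1]=[CH2:5]>>CC[C@:6]12O[C@H:3]([CH:9]=[CH:2]1)[CH2:5][C@@H:1]2C(N)=O`; on the meta paths C6-C5 and C3-C1 form, as in `CC[c:6]1o[cH:3][cH:9][cH:2]1.NC(=O)[CH:1]=[CH2:5]>>CC[C@:6]12O[C@H:3]([CH:9]=[CH:2]1)[C@@H:1](C(N)=O)[CH2:5]2`. Whichever the pairing, C1-C5, C6-C2 and C9-C3 each drop to a single bond, and C2-C9 rises to a double bond. Each pairing then comes under two names, endo and exo, which gives four paths: endo ortho, exo ortho, exo meta and endo meta. At each transition state the reacting atoms form a ring of six atoms.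

Several things are open. Do the four barriers separate by pairing, by the endo or exo name, or by neither? Where do the transition states differ? And what goes along with the barrier once the four paths stand side by side?

The new bonds are the place to begin, and they need a measure: here by bond order is meant the Wiberg bond order in the IAO basis, at B3LYP-D3(BJ)/def2-SVP. Which of C6-C1 and C3-C5 has come further on the endo ortho path? At the transition state of the endo ortho path, C6-C1 is less advanced than C3-C5. In figures, C6-C1 has made 33% of its change in bond order at the transition state of the endo ortho path, and C3-C5 has made 55% of its change in bond order. The same question goes to the exo ortho path, with the same pair of labels. At the transition state of the exo ortho path, C6-C1 is less advanced than C3-C5. In figures, C6-C1 has made 31% of its change in bond order at the transition state of the exo ortho path, and C3-C5 has made 57% of its change in bond order. Taking each ortho path as a whole, on average the two forming bonds stand at 44% of their change in bond order at the transition state of the endo ortho path, and on average the two forming bonds stand at 44% of their change in bond order at the transition state of the exo ortho path.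

The meta pairing swaps the alkene's atoms: C6 now meets C5, and C3 meets C1. The calculation has C6-C5 has made 53% of its change in bond order at the transition state of the exo meta path, and C3-C1 has made 38% of its change in bond order. For the other meta path, C6-C5 has made 54% of its change in bond order at the transition state of the endo meta path, and C3-C1 has made 37% of its change in bond order. Taking each of these paths as a whole, on average the two forming bonds stand at 45% of their change in bond order at the transition state of the exo meta path, and on average the two forming bonds stand at 45% of their change in bond order at the transition state of the endo meta path.

Now the heights of the four saddle points. For these, the level is ωB97M-V/def2-TZVP//B3LYP-D3(BJ)/def2-SVP in the gas phase and the energies are given in electronic energy, unless something else is named; a barrier is counted from the separated molecules. The calculation finds a barrier of 16.5 kcal/mol in electronic energy above the separated molecules at ωB97M-V/def2-TZVP//B3LYP-D3(BJ)/def2-SVP in the gas phase on the endo ortho path. Next comes a barrier of 18.0 kcal/mol in electronic energy above the separated molecules at ωB97M-V/def2-TZVP//B3LYP-D3(BJ)/def2-SVP in the gas phase on the exo ortho path. The meta pairing has a barrier of 18.8 kcal/mol in electronic energy above the separated molecules at ωB97M-V/def2-TZVP//B3LYP-D3(BJ)/def2-SVP in the gas phase on the exo meta path. Its endo counterpart has a barrier of 17.5 kcal/mol in electronic energy above the separated molecules at ωB97M-V/def2-TZVP//B3LYP-D3(BJ)/def2-SVP in the gas phase on the endo meta path. Between them the four paths show a range of 2.3 kcal/mol between the lowest and the highest value of the barrier in electronic energy above the separated molecules at ωB97M-V/def2-TZVP//B3LYP-D3(BJ)/def2-SVP in the gas phase in the series.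

How do the two endo paths stand to each other, one from each pairing? The barrier in electronic energy above the separated molecules at ωB97M-V/def2-TZVP//B3LYP-D3(BJ)/def2-SVP in the gas phase of the endo meta path and that of the endo ortho path lie 0.9 kcal/mol apart, which counts as about the same. On these two, the endo ortho path and the endo meta path lie too close to name a winner. Inside the ortho pairing, how do the endo and exo names compare? The barrier in electronic energy above the separated molecules at ωB97M-V/def2-TZVP//B3LYP-D3(BJ)/def2-SVP in the gas phase on the endo ortho path, 16.5 kcal/mol, is lower than that on the exo ortho path, 18.0 kcal/mol. The same question goes to the meta pairing. The barrier in electronic energy above the separated molecules at ωB97M-V/def2-TZVP//B3LYP-D3(BJ)/def2-SVP in the gas phase on the exo meta path, 18.8 kcal/mol, is higher than that on the endo meta path, 17.5 kcal/mol. The two exo paths can be set side by side as well. The barrier in electronic energy above the separated molecules at ωB97M-V/def2-TZVP//B3LYP-D3(BJ)/def2-SVP in the gas phase on the exo ortho path, 18.0 kcal/mol, and that on the exo meta path, 18.8 kcal/mol, are about the same.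

What of the transition states themselves? Where on the path do they stand? In the calculation, the transition state is central in all four paths. And how evenly do the two new bonds grow on each path? In rising order of the synchronicity at the transition state: the exo ortho path, 0.70, and the endo ortho path, 0.75, about the same; the endo meta path, 0.81, and the exo meta path, 0.83, about the same.

Each path ends in its own product, a six-membered carbon ring bridged by the oxygen: `CC[C@]12C=C[C@H](C[C@@H]1C(N)=O)O2`, `CC[C@]12C=C[C@H](C[C@H]1C(N)=O)O2`, `CC[C@@]12C=C[C@@H](O1)[C@@H](C(N)=O)C2` and `CC[C@@]12C=C[C@@H](O1)[C@H](C(N)=O)C2`. Now the reaction energies. In rising order of the reaction energy in electronic energy between the separate, relaxed molecules of the two sides at ωB97M-V/def2-TZVP//B3LYP-D3(BJ)/def2-SVP in the gas phase: the exo ortho path, -16.9 kcal/mol, and the exo meta path, -16.7 kcal/mol, about the same; the endo ortho path, -15.0 kcal/mol, and the endo meta path, -14.7 kcal/mol, about the same. Does the reaction energy go along with the barrier here?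

Among the four paths, in every pair that differs in both, the lower barrier in electronic energy above the separated molecules at ωB97M-V/def2-TZVP//B3LYP-D3(BJ)/def2-SVP in the gas phase goes with the higher reaction energy between the separate, relaxed molecules of the two sides.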